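The bonds that have to break in `COC(=O)[C:4]1=[C:7](c2ccco2)[CH2:6][C:1](=O)[O:9][CH2:2]1>>COC(=O)[C:4]([C:7](c1ccco1)=[CH2:6])=[CH2:2].O=[C:1]=[O:9]` are C6-C1 and C2-O9. Those are the two breaks, and the drawing shows no new bond between atoms that were apart. I read the reactant next. Its ring has six atoms: C1, O9, C2, C4, C7 and C6. C1 carries the carbonyl oxygen, C4 the ester group, C7 the furan ring. Now I push the changes round that ring. C7-C4 drops to a single bond. C6-C7 rises to a double bond. C4-C2 rises to a double bond. O9-C1 gains double-bond character, and C1 leaves with both its oxygens as carbon dioxide. What stays behind is a diene with C2 and C6 as methylene ends. The step drawn here, read from left to right, is a retro-hetero-Diels-Alder loss of carbon dioxide from a 3,6-dihydro-2-pyranone to a diene.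

The structures are settled. Now the energies. I work from one set of geometries: the saddle point and the minima on both sides, optimised at B3LYP-D3(BJ)/def2-SVP in gas phase. Every other level here is a single point on those geometries. Barriers are counted from the reactant at its lowest located minimum; unless something else is named they are given in electronic energy, in the gas phase, at B3LYP-D3(BJ)/def2-SVP. How high is the saddle point at the level of the geometries? What does the whole step come to? What does each other level give for both?

I commit to the first number: the step costs a 41.4 kcal/mol barrier in electronic energy above the reactant at its lowest located minimum at B3LYP-D3(BJ)/def2-SVP in the gas phase. For the whole step I write down a 7.4 kcal/mol reaction energy in electronic energy between the separate, relaxed molecules of the two sides at B3LYP-D3(BJ)/def2-SVP in the gas phase.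

Next comes B3LYP/def2-SVP, as single points. I note a 42.4 kcal/mol barrier in electronic energy above the reactant at its lowest located minimum at B3LYP/def2-SVP//B3LYP-D3(BJ)/def2-SVP in the gas phase. The whole step stands at a 3.4 kcal/mol reaction energy in electronic energy between the separate, relaxed molecules of the two sides at B3LYP/def2-SVP//B3LYP-D3(BJ)/def2-SVP in the gas phase. I keep the dispersion term as an entry of its own. At B3LYP-D3(BJ)/def2-SVP, in electronic energy, the D3(BJ) dispersion term moves the barrier, counted from the reactant at its lowest located minimum, by 1.0 kcal/mol, which counts as about the same.

Then I take M06-2X/def2-TZVP, again as single points. My note for the saddle point is a 46.5 kcal/mol barrier in electronic energy above the reactant at its lowest located minimum at M06-2X/def2-TZVP//B3LYP-D3(BJ)/def2-SVP in the gas phase. For the whole step I note a 3.4 kcal/mol reaction energy in electronic energy between the separate, relaxed molecules of the two sides at M06-2X/def2-TZVP//B3LYP-D3(BJ)/def2-SVP in the gas phase. One entry remains. Going from B3LYP-D3(BJ)/def2-SVP to M06-2X/def2-TZVP//B3LYP-D3(BJ)/def2-SVP, in electronic energy in the gas phase, raises the barrier, counted from the reactant at its lowest located minimum, by 5.1 kcal/mol.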